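Which groups sit at the reacting atoms of `C[C:1](=[O:8])[CH2:9][B:3](c1cccnc1)c1cccnc1`? B3 carries two 3-pyridyl groups and a methylene carbon, C9. C9 is joined to the carbonyl carbon C1, which also bears a methyl group and O8. The other member of the pair, `CC[B:3](CC)[CH2:9][C:1](C)=[O:8]`, has two ethyl groups on B3 and differs in nothing else.

What has to happen to these atoms? The step in the 3-pyridyl member is `C[C:1](=[O:8])[CH2:9][B:3](c1cccnc1)c1cccnc1>>C[C:1]([O:8][B:3](c1cccnc1)c1cccnc1)=[CH2:9]`, and the ethyl member has its counterpart in `CC[B:3](CC)[CH2:9][C:1](C)=[O:8]>>CC[B:3](CC)[O:8][C:1](C)=[CH2:9]`. In each, B3-O8 forms and B3-C9 breaks, while C9-C1 rises to a double bond and C1-O8 drops to a single bond. The groups that were changed are therefore bound directly to an atom that gains one bond and loses another.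

What might such a change do? The forecaster reasoned that the step would depend on how willingly boron would accept a new donor. It reasoned that the 3-pyridyl rings would withdraw electrons and leave boron a stronger acceptor. Ethyl groups were thought to leave boron less eager to engage the oxygen. The forecaster concluded that the 3-pyridyl member should have the lower barrier, and it guessed a size for the gap as well.

For the barriers, energies are given in electronic energy at ωB97M-V/def2-TZVP//B3LYP-D3(BJ)/def2-SVP in the gas phase, unless something else is named, and a barrier is counted from the reactant at its lowest located minimum. On the ranking of the two members, the blind forecast that the 3-pyridyl member would have the lower barrier does not hold: the barrier in electronic energy above the reactant at its lowest located minimum at ωB97M-V/def2-TZVP//B3LYP-D3(BJ)/def2-SVP in the gas phase for the ethyl member, 7.9 kcal/mol, is lower than that for the 3-pyridyl member, 9.0 kcal/mol. The barrier in electronic energy above the reactant at its lowest located minimum at ωB97M-V/def2-TZVP//B3LYP-D3(BJ)/def2-SVP in the gas phase of the 3-pyridyl member lies 1.1 kcal/mol above that of the ethyl member. The blind forecast of 3.0 kcal/mol for the gap by which the 3-pyridyl member would lie below the other, both barriers taken in electronic energy above the reactant at its lowest located minimum at ωB97M-V/def2-TZVP//B3LYP-D3(BJ)/def2-SVP in the gas phase, came out 4.1 kcal/mol too large.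

What do the two transition states look like? By bond order is meant the Wiberg bond order in the IAO basis, by charge the IAO charge, at B3LYP-D3(BJ)/def2-SVP. The transition state is central in both members. The groups that differ stand on B3, and the bonds to ask about are B3-O8 and B3-C9. The two members are about the same in the share of its change in bond order that B3-O8 has made, the share of its change in bond order that B3-C9 has made and the charge on O8, all at the transition state. At the transition state of the 3-pyridyl member, B3-C9 is less advanced than B3-O8.

What do the atoms at the two ends of the breaking bond carry? At the atom that holds the changed groups, the charge on B3 at the transition state of the ethyl member, 0.32 e, is more positive than that at the transition state of the 3-pyridyl member, 0.27 e. The carbon that B3 leaves is C9, and the calculation has C9 with a charge of -0.43 e at the transition state of the ethyl member beside C9 with a charge of -0.41 e at the transition state of the 3-pyridyl member.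

Where does the step end for each member? The reaction energy in electronic energy between the separate, relaxed molecules of the two sides at ωB97M-V/def2-TZVP//B3LYP-D3(BJ)/def2-SVP in the gas phase for the ethyl member, -17.1 kcal/mol, is lower than that for the 3-pyridyl member, -13.9 kcal/mol.

One more look at the barriers comes from the method used for the geometries, where the barrier in electronic energy above the reactant at its lowest located minimum at B3LYP-D3(BJ)/def2-SVP in the gas phase for the 3-pyridyl member, 11.7 kcal/mol, is higher than that for the ethyl member, 10.0 kcal/mol.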